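On seeing `COC(OC)[C:8]#[N+:5][S-:9].CS[CH:2]=[CH2:4]>>COC(OC)[C:8]1=[N:5][S:9][C@@H:2](SC)[CH2:4]1`, the forecaster thought of a dipole of high energy, ready to react. The step drawn here, read from left to right, is a 1,3-dipolar cycloaddition of a nitrile sulfide to an alkene. Partner A is `COC([C:8]#[N+:5][S-:9])OC`, which bears N5, C8 and S9, and partner B is `[CH2:4]=[CH:2]SC`, which bears C2 and C4. The drawn product has a five-membered ring. C8-C4 and S9-C2 form, C8-N5 drops from a triple to a double bond, and C4-C2 drops to a single bond. The methylthio group stands on C2, and the dimethoxymethyl group stands on C8.

What could be said from these drawings alone? First, how high the climb to the ring should be. The forecaster reasoned that a reactive dipole and a donor-substituted alkene would have a small frontier-orbital gap and therefore a low barrier. Next, how the two new bonds should share the work. The forecaster argued that the methylthio group should act as a pi donor and place the largest coefficient of the highest occupied orbital on C4. C8 was thought to be the electrophilic end of the dipole. The forecaster expected C8-C4 to be considerably more developed than S9-C2 at the transition state. It reasoned that S9-C2 would stay the longer of the two, since its formation should lag. Last, where the saddle point should lie along the path. The forecaster reasoned that a strongly exothermic step should have an early transition state, with both forming bonds still long.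

Three things now have to be settled: the distances at the saddle point, how much bonding they hold, and the height of the climb. Is there a genuine saddle point to examine? The optimised structure carries a single imaginary frequency of 295i cm-1. What moves along that mode? Of the stretching of the two forming bonds in the imaginary mode, C8-C4 makes up 86%.

Take the carbon-carbon contact. The saddle point has C8-C4 at 2.13 Å at the transition state. The forecast of 2.22 Å for C8-C4 was 0.09 Å too long, which counts as a hit. For comparison, the path closes with C8-C4 at 1.51 Å at the product end of the path. The sulfur end needs the same check, and here the calculation has S9-C2 at 3.13 Å at the transition state. The forecast of 2.55 Å for S9-C2 was 0.58 Å too short. The other end of the path has S9-C2 at 1.87 Å at the product end of the path.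

How much bonding do those distances hold? For this question, charges are IAO charges and bond orders are Wiberg bond orders in the IAO basis, at B3LYP-D3(BJ)/def2-SVP. The new contacts show a bond order of 0.33 for C8-C4 at the transition state and a bond order of 0.17 for S9-C2. Of the bonds already present, the saddle point has a bond order of 2.16 for C8-N5 and a bond order of 1.58 for C4-C2. C8-C4 stands at 33% of its change in bond order, and S9-C2 stands at 18% of its change in bond order. Where does that place the saddle point on the path? On average the two forming bonds stand at 26% of their change in bond order, and the blind forecast that the transition state would be early holds: this is an early transition state.

Which way has charge moved by that point? Partner B has given up 0.11 e of charge at the transition state, and partner A has taken up 0.11 e of charge at the transition state. Which frontier pair stands closest? The gap from the HOMO of partner B to the LUMO of partner A at B3LYP-D3(BJ)/def2-SVP, 5.3 eV, is smaller than the gap from the HOMO of partner A to the LUMO of partner B at B3LYP-D3(BJ)/def2-SVP, 6.3 eV.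

What remains is the energy. For the figures that come now, barriers are counted from the separated molecules; unless something else is named they are given in electronic energy, in the gas phase, at ωB97M-V/def2-TZVP//B3LYP-D3(BJ)/def2-SVP. What does it cost to bend each partner into its saddle-point shape? The electronic distortion energy of partner A at B3LYP-D3(BJ)/def2-SVP in the gas phase, 12.6 kcal/mol, is larger than that of partner B, 3.6 kcal/mol. Against that stands an electronic interaction energy of -16.1 kcal/mol between the two distorted partners at the transition state at B3LYP-D3(BJ)/def2-SVP in the gas phase. What does the whole step come to once the ring is closed? The calculation has a -56.0 kcal/mol reaction energy in electronic energy between the separate, relaxed molecules of the two sides at ωB97M-V/def2-TZVP//B3LYP-D3(BJ)/def2-SVP in the gas phase. That leaves the height of the climb. On the geometries optimised at B3LYP-D3(BJ)/def2-SVP, the saddle point's and those of the minima on both sides, the barrier in electronic energy above the separated molecules in the gas phase comes to 8.4 kcal/mol at M06-2X/def2-TZVP, 6.9 kcal/mol at ωB97X-D/6-311+G(d,p) and 7.7 kcal/mol at ωB97M-V/def2-TZVP. The blind forecast of 11.0 kcal/mol for the barrier in electronic energy above the separated molecules at ωB97M-V/def2-TZVP//B3LYP-D3(BJ)/def2-SVP in the gas phase was 3.3 kcal/mol too high.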